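What does the step below do to its atoms, and where does it stand among the steps of its class? The groups at the reacting atoms can be read off the drawing `[CH:6]#[N+:9][CH2-:1].C/[CH:3]=[N:7]/c1ccc(Cl)cc1>>C[C@H:3]1[CH:6]=[N:9][CH2:1][N:7]1c1ccc(Cl)cc1`: a methyl group and one hydrogen sit on C3, a para-chlorophenyl ring sits on N7, C6 carries one hydrogen and C1 carries two.

The step drawn here, read from left to right, is a 1,3-dipolar cycloaddition of a nitrile ylide to an imine.

On the left, `[CH:6]#[N+:9][CH2-:1]` is a small linear chain of three heavy atoms: C6 stands at the end of a triple bond to N9, which bears a formal positive charge, and C1 is a methylene end with a formal negative charge. Its partner `C/[CH:3]=[N:7]/c1ccc(Cl)cc1` is an imine whose C3 is double-bonded to N7. On the right, `C[C@H:3]1[CH:6]=[N:9][CH2:1][N:7]1c1ccc(Cl)cc1` is one five-membered ring with two nitrogen atoms and no formal charges. Two bonds form, C6-C3 and C1-N7, and none breaks as drawn. C3-N7 drops to a single bond. The triple bond of the ylide appears in the ring as a double bond. C3 is a stereocentre in the product, drawn with one configuration.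

All energies are electronic energies in the gas phase; both levels are run on one set of geometries, from B3LYP-D3(BJ)/def2-SVP; a reaction energy is the difference between the separate, relaxed molecules of the two sides. From B3LYP-D3(BJ)/def2-SVP to ωB97M-V/def2-TZVP this step's reaction energy goes from -64.0 kcal/mol to -67.8 kcal/mol; that is a shift of -3.8 kcal/mol. In this class, with 45 steps counted, the shift has a median of -4.8 kcal/mol, eight of ten from -5.6 kcal/mol to -3.9 kcal/mol; among those counted, this step lies over that span. With a further step of this class in hand, its reaction energy at B3LYP-D3(BJ)/def2-SVP less 4.8 kcal/mol stands for the one at ωB97M-V/def2-TZVP, give or take 0.9 kcal/mol, as far as that span reaches from the median; it is the shift's spread that the margin measures: how near either level comes to the true value is another matter. For this step the rule yields -64.0 kcal/mol less 4.8 kcal/mol, that is -68.8 kcal/mol; at ωB97M-V/def2-TZVP the calculation gives -67.8 kcal/mol, 1.0 kcal/mol away, outside the margin.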